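The methoxy member is drawn as `F[C:1]([CH:2]=[CH2:9])=[CH2:6].CO/[CH:7]=[CH:5]/C=O>>CO[C@@H:7]1[CH2:9][CH:2]=[C:1](F)[CH2:6][C@H:5]1C=O`, the ethyl member as `F[C:1]([CH:2]=[CH2:9])=[CH2:6].CC/[CH:7]=[CH:5]/C=O>>CC[C@H:7]1[CH2:9][CH:2]=[C:1](F)[CH2:6][C@@H:5]1C=O`.

Taken from left to right as drawn, the one reaction is a Diels-Alder reaction and so is the other.

The single change between the two structures lies on C7: the methoxy member has a methoxy group there, bound through its oxygen, and the ethyl member has an ethyl group, bound through a methylene carbon. On the left-hand side of each reaction stand two separate molecules. One is the fluorinated chain C6-C1-C2-C9, with the double bonds C1-C6 and C9-C2 and the fluorine on C1. The other is an unsaturated aldehyde with the double bond C7-C5, a formyl group on C5 and the changed group on C7. On the right-hand side of each reaction stands one molecule, a six-membered ring of the carbon atoms C7, C9, C2, C1, C6 and C5. Two bonds form, C9-C7 and C6-C5, and neither exists on the left-hand side. C1-C6, C9-C2 and C7-C5 each drop to a single bond, and C2-C1 rises to a double bond. On each side the changed group sits on C7, an atom whose bonds change: a carbon of a double bond on the left, a ring carbon bonded to C9 on the right.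

Two reaction energies within 1.0 kcal/mol of each other are too close to call; otherwise the more negative one is named as the lower; the structures of reactants and products were optimised once, at B3LYP-D3(BJ)/def2-SVP, and both levels use them; only the level changes; the reaction energies stay electronic and in the gas phase; right-hand side less left-hand side, taken between the separate, relaxed molecules of the two sides: that is either member's reaction energy. At M06-2X/def2-TZVP the methoxy member shows a reaction energy of -35.7 kcal/mol, the ethyl member one of -40.3 kcal/mol; the ethyl member's reaction energy is the lower of the two, by 4.6 kcal/mol. At ωB97M-V/def2-TZVP, -38.0 kcal/mol is computed as the reaction energy of the methoxy member, -42.5 kcal/mol as that of the ethyl member: a difference of 4.5 kcal/mol, and the ethyl member lies lower. The ethyl member's reaction energy less the methoxy member's equals the energy of an exchange on paper, in which the ethyl member's reaction runs forwards and the methoxy member's backwards. Putting ωB97M-V/def2-TZVP in place of M06-2X/def2-TZVP shifts the methoxy member's reaction energy by -2.3 kcal/mol and the ethyl member's by -2.2 kcal/mol; the difference reads -4.6 kcal/mol at M06-2X/def2-TZVP and -4.5 kcal/mol at ωB97M-V/def2-TZVP and so changes by 0.1 kcal/mol. The count for this class covers 3,579 pairs built from 3,823 reactions: signs aside, the median is 2.6 kcal/mol for a reaction energy's shift and 0.2 kcal/mol for a difference's change, and 0.4 kcal/mol bounds the change in eight pairs out of ten; of 2,149 pairs with a lower member at M06-2X/def2-TZVP, that member is still the lower at ωB97M-V/def2-TZVP in 2,058, the other one in none, and the call is too close in 91; that count includes this pair. Looking ahead to the next pair of this class, the difference at M06-2X/def2-TZVP is kept as the estimate at ωB97M-V/def2-TZVP, with 0.4 kcal/mol either way covering eight cases out of ten; the lower member stays the lower in 2,058 of 2,149 pairs that can be ranked; single reaction energies are shifted at least twice as much, 2.6 kcal/mol against 0.2 kcal/mol in the median; what is measured is the change of level, not the error of either level. This pair: a change of 0.1 kcal/mol in the difference, within the 0.4 kcal/mol that covers eight pairs in ten; the ranking is the same both times: the ethyl member lies lower at M06-2X/def2-TZVP and at ωB97M-V/def2-TZVP.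

How often such an estimate holds was counted on some computed cases of the class; for further cases it may hold less often.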